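`C[B@@H-:7](c1cc(F)cc(F)c1)[N+:8](C)=[CH2:3]`

Start with the drawing, before any number. B7 carries four groups: a methyl group, a phenyl ring with two fluorines on it, the hydrogen H7 and the nitrogen N8. N8 in turn holds a methyl group and is double-bonded to the methylene carbon C3. Boron bears the formal negative charge and nitrogen the formal positive one. Here is the adduct and where it goes: `C[B@@H-:7](c1cc(F)cc(F)c1)[N+:8](C)=[CH2:3]>>C[B:7](c1cc(F)cc(F)c1)[N:8](C)[CH3:3]`. Reading across the arrow, B7-H7 breaks, H7-C3 forms and C3-N8 drops to a single bond. C3 ends as a second methyl group on N8, and boron keeps three groups and no formal charge.

As drawn, from left to right, this step is a hydride shift from boron to carbon in the Lewis adduct of a borane and an imine. The step starts from the Lewis adduct of the borane and the imine, and the B-N bond stays; the saddle point and the path are computed here for that adduct alone, in the gas phase.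

A chemist wants one figure for that hydrogen's move, but which figure? How high is the saddle point on the bare energy surface? Where does the barrier stand once the vibrations are counted? And how far does it move when another method is used on the same structures?

To keep the bookkeeping straight, energies are given in electronic energy at ωB97M-V/def2-TZVP//B3LYP-D3(BJ)/def2-SVP in the gas phase and a barrier is counted from the reactant at its lowest located minimum, unless something else is named. For this hydrogen shift, the calculation arrives at a barrier of 29.7 kcal/mol at ωB97M-V/def2-TZVP//B3LYP-D3(BJ)/def2-SVP in the gas phase, in electronic energy, above the reactant at its lowest located minimum.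

Now put the vibrations back, one layer at a time. The first layer brings a barrier of 28.3 kcal/mol at ωB97M-V/def2-TZVP//B3LYP-D3(BJ)/def2-SVP in the gas phase, in electronic energy with zero-point energy, above the reactant at its lowest located minimum. The next rung on the ladder carries a barrier of 28.0 kcal/mol at ωB97M-V/def2-TZVP//B3LYP-D3(BJ)/def2-SVP in the gas phase, in enthalpy, above the reactant at its lowest located minimum. One rung on, the same saddle point stands at a barrier of 29.0 kcal/mol at ωB97M-V/def2-TZVP//B3LYP-D3(BJ)/def2-SVP in the gas phase, in free energy (harmonic, 1 atm), above the reactant at its lowest located minimum. A change of standard state brings a barrier of 29.0 kcal/mol at ωB97M-V/def2-TZVP//B3LYP-D3(BJ)/def2-SVP in the gas phase, in free energy (harmonic, 1 M), above the reactant at its lowest located minimum.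

Soft vibrations can be handled another way. The treatment of low modes after Grimme places each vibration's entropy between that of a harmonic oscillator and that of a free rotor, closer to the rotor the softer the vibration, while zero-point energy and enthalpy stay harmonic. With that treatment the step carries a barrier of 28.6 kcal/mol at ωB97M-V/def2-TZVP//B3LYP-D3(BJ)/def2-SVP in the gas phase, in free energy (low modes after Grimme, 1 atm), above the reactant at its lowest located minimum. The other standard state gives a barrier of 28.6 kcal/mol at ωB97M-V/def2-TZVP//B3LYP-D3(BJ)/def2-SVP in the gas phase, in free energy (low modes after Grimme, 1 M), above the reactant at its lowest located minimum.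

Now hold the structures still and change the method. On the geometries optimised at B3LYP-D3(BJ)/def2-SVP, the saddle point's and those of the minima on both sides, the barrier in electronic energy above the reactant at its lowest located minimum in the gas phase comes to 29.9 kcal/mol at B3LYP-D3(BJ)/def2-SVP, 30.3 kcal/mol at M06-2X/6-31G(d), 30.3 kcal/mol at M06-2X/def2-TZVP, 29.8 kcal/mol at ωB97X-D/def2-SVP and 29.7 kcal/mol at ωB97M-V/def2-TZVP. Against the method that built the geometries, the comparisons run one by one. To begin with, going from B3LYP-D3(BJ)/def2-SVP to M06-2X/6-31G(d)//B3LYP-D3(BJ)/def2-SVP, in electronic energy in the gas phase, moves the barrier, counted from the reactant at its lowest located minimum, by 0.4 kcal/mol: the two values count as about the same. Next in line, going from B3LYP-D3(BJ)/def2-SVP to M06-2X/def2-TZVP//B3LYP-D3(BJ)/def2-SVP, in electronic energy in the gas phase, moves the barrier, counted from the reactant at its lowest located minimum, by 0.4 kcal/mol: the two values count as about the same. And for the last of these methods, going from B3LYP-D3(BJ)/def2-SVP to ωB97X-D/def2-SVP//B3LYP-D3(BJ)/def2-SVP, in electronic energy in the gas phase, moves the barrier, counted from the reactant at its lowest located minimum, by 0.1 kcal/mol: the two values count as about the same.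

Where does the hydrogen's move lead, once the top is passed? The step has a reaction energy of -31.2 kcal/mol at ωB97M-V/def2-TZVP//B3LYP-D3(BJ)/def2-SVP in the gas phase, in electronic energy, between the minima at the two ends of the path. It also has a reaction energy of -31.9 kcal/mol at B3LYP-D3(BJ)/def2-SVP in the gas phase, in electronic energy, between the minima at the two ends of the path.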